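A: What did the forecaster have to go on? The structures, the list of bonds that change, the level and the medium. No number of the calculation.

B: Then the structures. The reactant is `COC(C)(C)C1OO1`, the product `CO[C@H]1OOC1(C)C`.

A: With labels, `C[O:7][C:2](C)(C)[CH:3]1O[O:6]1>>C[O:7][C@H:3]1O[O:6][C:2]1(C)C`. In the reactant C3 sits in a three-membered ring with two oxygen atoms, one of them O6. Its neighbour C2 carries two methyl groups and the methoxy oxygen O7. In the product C2, C3 and the two ring oxygen atoms make a four-membered ring, and O7 stands on C3.

B: So four bonds change.

A: Yes. C2-O6 forms and C3-O7 forms. C2-O7 breaks and C3-O6 breaks. The four reacting atoms make a ring of four at the saddle point.

B: How did the forecaster reason from that?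

A: The forecaster pictured a strongly polarised exchange of partners between C2 and C3. It reasoned that C3-O6 would stretch heterolytically, with positive character on C3 steadied by the ring oxygen that stays. It thought that O7 would swing in with a lone pair toward C3. The forecaster argued that O6 would take on anionic character and be drawn to C2, where the two methyl groups should help to carry positive character.

B: And the barrier?

A: The forecaster expected these stabilising groups to ease the rearrangement. It reasoned that charge separation without a surrounding medium would keep the barrier from being small.

B: The geometry?

A: C3-O6 was expected to be well broken at the transition state, and C3-O7 should still be forming and be the longer of the two. The forecaster reasoned that the step should release energy, and it concluded that the transition state would be central.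

B: Now whose numbers are these?

A: That comes next, ahead of any value.

The RGD1 data set gives the saddle point and the energies: electronic energies at B3LYP-D3/TZVP in the gas phase, each side as the set optimised it. Ours, on the set's geometries, are the bond orders (Wiberg, IAO basis) and the IAO charges, at B3LYP-D3(BJ)/def2-SVP. The set assigned the saddle point to this reaction with a trained classifier, and it reports no path followed from it at a DFT level.

B: The four distances?

A: The saddle point shows C2-O6 at 2.49 Å and C3-O7 at 1.63 Å and C2-O7 at 1.92 Å and C3-O6 at 1.97 Å at the transition state.

B: And the bond orders on the C3 side?

A: The calculation gives a C3-O7 bond order of 0.62 and a C3-O6 bond order of 0.18. On the shares of change: C3-O7 has made 61% of its change in bond order, and C3-O6 has made 81% of its change in bond order.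

B: The C2 side?

A: There C2-O7 has made 59% of its change in bond order, and C2-O6 has made 15% of its change in bond order. Over all four, the four forming and breaking bonds have made 54% of their change in bond order on average.

B: Is charge separated?

A: The calculation gives 0.31 e on C3 and -0.50 e on O6. On the other pair it gives 0.26 e on C2 and -0.38 e on O7.

B: How high is the climb?

A: The calculation gives a barrier of 60.5 kcal/mol above the reactant. For the whole step it gives a reaction energy that comes to -4.2 kcal/mol. The way back has a 64.8 kcal/mol reverse barrier above the product.

B: Then the verdicts, item by item. The breaking bond at C3?

A: On that length: the blind forecast of 2.05 Å for C3-O6 at the transition state was 0.08 Å too long, which counts as a hit.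

B: The forming bond at C3?

A: On that length: the forecast of 2.15 Å for C3-O7 was 0.52 Å too long.

B: The position of the transition state?

A: On that: the blind forecast that the transition state would be central holds: this is a central transition state.

B: And the energy?

A: On the height: the blind forecast of 28.0 kcal/mol for the barrier was 32.5 kcal/mol too low.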